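Which bonds have to be made and broken, and between which labelled atoms, in `C[C:4]#[N+:2][CH-:6]/[C:7](C)=[N:5]/c1cccc(Cl)c1>>C[c:4]1[n:2][cH:6][c:7](C)[n:5]1-c1cccc(Cl)c1`?

The step drawn here, read from left to right, is a ring closure of a C-imidoyl nitrile ylide to an imidazole.

What is new on the product side? One bond forms, C4-N5, and no atom leaves its neighbour: no bond breaks outright. The two atoms joined by C4-N5 are the two ends of an open chain that runs C4, N2, C6, C7, N5.

What is the molecule on the left? It is that open chain, neutral overall, with a formal plus charge on N2 and a formal minus charge on C6. C4-N2 is drawn as a triple bond and C7-N5 as a double bond.

What is the molecule on the right? It is an imidazole, a five-membered ring with two nitrogen atoms and no formal charges. It has the same atoms as the chain, since one molecule becomes one molecule.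

What becomes of the bonds inside the chain? C4-N2 is a double bond in the Kekulé drawing of the ring. C7-N5 drops to a single bond, and C6-C7 rises to a double bond.

What sits at the reacting atoms? C4 carries a methyl group, and C7 carries a second one. C6 carries one hydrogen. N5 carries an aryl ring with chlorine in the meta position.

The two reaction energies told here are taken between the reactant and the product, each at its lowest located minimum, as the product side's energy less the reactant side's; in this class one molecule becomes another; a single level serves throughout, B3LYP-D3(BJ)/def2-SVP in the gas phase, for geometries and harmonic frequencies too.

In electronic energy the reaction energy is -55.8 kcal/mol, with zero-point energy -53.1 kcal/mol: this step's correction comes to +2.7 kcal/mol.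

Zero-point energy is what vibrations hold even at absolute zero; as many molecules leave as entered, and what changes is how stiff the vibrations are.

Leaving the class aside and counting all 14,077 computed steps in which one molecule becomes another, none larger than 26 non-hydrogen atoms, the corrections have their median at 0.0 kcal/mol; -0.9 kcal/mol to +1.8 kcal/mol holds four in five; a step of an unknown class can go by its electronic reaction energy alone, give or take 1.8 kcal/mol.

Narrowed to this class (43 counted steps) the median correction is +3.0 kcal/mol and four in five fall between +2.7 kcal/mol and +3.3 kcal/mol; the step told here stands at the lower end of that range.

The reaction energy with zero-point energy of a further step of this class is estimated by its electronic reaction energy plus 3.0 kcal/mol, the margin being 0.3 kcal/mol (how far that range reaches from its median); neither margin says how accurate a reaction energy is at this level: each measures the spread of the correction.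

On this step the coarser rule adds nothing: -55.8 kcal/mol against -53.1 kcal/mol computed, 2.7 kcal/mol apart, outside the coarser rule's margin of 1.8 kcal/mol.

The class's rule yields -55.8 kcal/mol plus 3.0 kcal/mol, that is -52.8 kcal/mol, and leaves 0.3 kcal/mol to the computed -53.1 kcal/mol: inside the class's margin of 0.3 kcal/mol; the nearer estimate is the class's. With the geometries unchanged, a better level, ωB97M-V/def2-TZVP, gives this step an electronic reaction energy of -63.1 kcal/mol.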